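Question: for the rearrangement `C1[O:2][CH:9]=[C:3]=[CH:8]1>>C1[O:2][C@H:8]1[C:3]#[CH:9]`, what would somebody who sees only the drawn structures say about the barrier, the two carbon-oxygen distances and the look of the transition state, and what does the calculation give on each item?

The forecaster could see the two structures, the list of bonds that change, and the kind of calculation that was asked for. It could see no energy, no length and no bond order. The reactant `[C:3]1=[CH:8]C[O:2][CH:9]=1` is a five-membered ring that holds the oxygen O2, a methylene group and three carbons in a row, C9, C3 and C8, drawn with two cumulated double bonds. O2 is bonded to C9 and to the methylene carbon. The product `[CH:9]#[C:3][C@H:8]1C[O:2]1` is a three-membered ring of O2, C8 and the methylene carbon, and C8 carries an ethynyl group made of C3 and C9. Between the two drawings C9-O2 breaks and C8-O2 forms. C9-C3 is drawn double in the reactant and triple in the product, while C3-C8 drops to a single bond. The reacting atoms O2, C9, C3 and C8 form a ring of four atoms at the transition state.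

The forecaster reasoned that cumulated double bonds in a small ring could not take the linear shape that they want. It thought that the reactant would therefore be rich in energy. The forecaster judged the product to be the more comfortable side, with its triple bond expected to be linear and undisturbed. The step should then release energy, in the forecaster's view, and the transition state should be early. For the geometry the forecaster pictured the oxygen bridging the two carbons unevenly. The breaking bond was expected to be stretched only moderately, and the forming contact was expected to remain the longer of the two. The forecaster concluded that the barrier would be low, since the reactant was thought to store so much energy.

Bond orders (Wiberg, IAO basis) and IAO charges are ours, at B3LYP-D3(BJ)/def2-SVP on the geometries of the data set of Grambow, Pattanaik and Green, as is any energy named at that level. The saddle point and the energies at ωB97X-D3/def2-TZVP are that set's own: electronic energies in the gas phase, each side as the set optimised it. The set checked that the motion of the imaginary mode fits the bonds that change, and it reports no path followed down from the saddle point. In the set the step runs the other way round, from the side told here as the product; the barrier at the set's level is counted from the set's own energies of the saddle point and of the side told here as the reactant.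

The geometry comes before the energies. In the optimised structures the breaking bond shows a C9-O2 distance of 1.32 Å in the reactant and a C9-O2 distance of 1.79 Å at the transition state. On this bond, the forecast of 1.75 Å for C9-O2 is 0.04 Å shorter than the calculated value and counts as a hit. The forming bond has a C8-O2 distance of 1.77 Å, to be set beside a C8-O2 distance of 1.42 Å in the product. For the new contact of the oxygen: the blind forecast of 2.00 Å for C8-O2 at the transition state is 0.23 Å longer than the calculated value. Side by side, C9-O2 at the transition state, 1.79 Å, and C8-O2, 1.77 Å, are about the same.

The bond orders describe the same picture. The oxygen holds a C9-O2 bond order of 0.51 at the transition state and a C8-O2 bond order of 0.50. The carbon chain shows a C9-C3 bond order of 2.10 and a C3-C8 bond order of 1.19. As shares of the whole change, C9-O2 has made 61% of its change in bond order, and C8-O2 has made 47% of its change in bond order. On average the two forming and breaking bonds stand at 54% of their change in bond order. As to where the saddle point stands between the two sides, the blind forecast that the transition state would be early does not hold: the saddle point is central.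

The charges on the three atoms that trade bonds can be read in pairs. The calculation assigns O2 with a charge of -0.25 e in the reactant and O2 with a charge of -0.41 e at the transition state. The carbon that gives up the oxygen appears as C9 with a charge of 0.19 e in the reactant and C9 with a charge of -0.02 e at the transition state. The carbon that receives it appears as C8 with a charge of -0.08 e in the reactant and C8 with a charge of 0.12 e at the transition state. The stationary point has a single imaginary frequency of 478i cm-1.

Now the energies. Between the two sides the data set has a reaction energy that comes to -13.2 kcal/mol. The way back meets a reverse barrier of 68.6 kcal/mol above the product. In the forward direction the saddle point stands as a 55.4 kcal/mol barrier above the reactant. On the height of that climb, the blind forecast of 12.0 kcal/mol for the barrier lies 43.4 kcal/mol under the calculated value.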